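What sits at the reacting atoms, before anything is claimed? The step as drawn is `[CH2:3]=[S+:2][O-:8].C[C:7]#[C:5]c1c(F)c(F)c(F)c(F)c1F>>C[C:7]1=[C:5](c2c(F)c(F)c(F)c(F)c2F)[CH2:3][S:2][O:8]1`. C5 carries the pentafluorophenyl ring and C7 carries a methyl group, while C3 is a bare methylene end bonded to S2. S2 bears O8, with a formal positive charge on S2 and a formal negative charge on O8.

As drawn, from left to right, this step is a 1,3-dipolar cycloaddition of a sulfine (a thiocarbonyl oxide) to an alkyne.

C3-C5 and O8-C7 form, and a five-membered ring of C3, C5, C7, O8 and S2 closes. C3-S2 drops to a single bond.

What might the structures alone suggest? The forecaster reasoned, mistakenly, that the withdrawing pentafluorophenyl group would make C5 the natural partner for the nucleophilic C3; such a group in fact makes the far alkyne carbon, C7, the more electrophilic one. It expected the methyl-bearing C7 to suit O8. The forecaster expected this supposed match to ease the barrier, but a stiff alkyne and bending at sulfur should cost energy. The forecaster argued that two new sigma bonds should outweigh the loss of a weak carbon-sulfur pi bond and one alkyne pi bond. It expected conjugation of the new double bond with the ring to help as well.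

Which energy is meant, though? Unless something else is named, an energy here is an electronic energy at ωB97M-V/def2-TZVP on geometries from B3LYP-D3(BJ)/def2-SVP in the gas phase, and a barrier is counted from the separated molecules. The calculation arrives at a 22.0 kcal/mol barrier in electronic energy above the separated molecules at ωB97M-V/def2-TZVP//B3LYP-D3(BJ)/def2-SVP in the gas phase. The blind forecast of 18.0 kcal/mol for the barrier in electronic energy above the separated molecules at ωB97M-V/def2-TZVP//B3LYP-D3(BJ)/def2-SVP in the gas phase came out 4.0 kcal/mol too low.

Is that figure the whole answer? Vibrations at their lowest level are the next thing to ask about, and here the saddle point stands at a 23.1 kcal/mol barrier in electronic energy with zero-point energy above the separated molecules at ωB97M-V/def2-TZVP//B3LYP-D3(BJ)/def2-SVP in the gas phase. The enthalpy of activation is the heat content of the transition state over that of the reactants, with vibrational and thermal energy and the pressure-volume term included. For this step, the climb comes to a 22.6 kcal/mol barrier in enthalpy above the separated molecules at ωB97M-V/def2-TZVP//B3LYP-D3(BJ)/def2-SVP in the gas phase.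

What does free energy say? Its first form is a 35.7 kcal/mol barrier in free energy (harmonic, 1 atm) above the separated molecules at ωB97M-V/def2-TZVP//B3LYP-D3(BJ)/def2-SVP in the gas phase. Can the harmonic treatment of low modes be trusted? The alternative yields a 36.3 kcal/mol barrier in free energy (low modes after Grimme, 1 atm) above the separated molecules at ωB97M-V/def2-TZVP//B3LYP-D3(BJ)/def2-SVP in the gas phase. The standard state remains a choice as well. Harmonic modes then give a 33.8 kcal/mol barrier in free energy (harmonic, 1 M) above the separated molecules at ωB97M-V/def2-TZVP//B3LYP-D3(BJ)/def2-SVP in the gas phase. The low-mode treatment then gives a 34.4 kcal/mol barrier in free energy (low modes after Grimme, 1 M) above the separated molecules at ωB97M-V/def2-TZVP//B3LYP-D3(BJ)/def2-SVP in the gas phase.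

Where does the step lead? The geometry level reports a reaction energy in electronic energy between the minima at the two ends of the path at B3LYP-D3(BJ)/def2-SVP in the gas phase that comes to -56.7 kcal/mol. The path ends with a reaction energy in electronic energy between the minima at the two ends of the path at ωB97M-V/def2-TZVP//B3LYP-D3(BJ)/def2-SVP in the gas phase that comes to -47.8 kcal/mol. The separated species show a reaction energy in electronic energy between the separate, relaxed molecules of the two sides at ωB97M-V/def2-TZVP//B3LYP-D3(BJ)/def2-SVP in the gas phase that comes to -52.9 kcal/mol. The blind forecast of -38.0 kcal/mol for the reaction energy in electronic energy between the separate, relaxed molecules of the two sides at ωB97M-V/def2-TZVP//B3LYP-D3(BJ)/def2-SVP in the gas phase came out 14.9 kcal/mol too high.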